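The bonds to be made and broken are read from this drawing: `COC(=O)c1ccc([C:9]#[N+:7][N-:5][C:4](OC)=[O:6])cc1>>COC(=O)c1ccc(-[c:9]2[o:6][c:4](OC)[n:5][n:7]2)cc1`. As drawn, from left to right, this step is a ring closure of an N-acyl nitrile imine to a 1,3,4-oxadiazole. The ring closes through the carbonyl oxygen of the alkoxycarbonyl group on nitrogen, not through that group's alkoxy oxygen. On the left stands a single open-chain molecule, a nitrile imine in which the reacting atoms run in a row: C9, N7, N5, C4, O6. C9 is triple-bonded to N7, and C4 is double-bonded to O6. N7 bears a formal positive charge and N5 a formal negative charge. On the right stands a single molecule too, an isomer of the left one, in which those same five atoms make up a five-membered ring. C9-O6 is the new bond, and it joins the two ends of the row. No bond has to be broken outright. The other changes lie in bond multiplicity, read with the ring written in localised double bonds. C4-O6 drops to a single bond. N5-C4 rises to a double bond. C9-N7, a triple bond on the left, is a double bond on the right. The positive charge on N7 and the negative charge on N5 are gone on the right. At the reacting carbons, C9 carries a benzene ring with a methyl ester at the para position, and C4 carries a methoxy group. The class is one in which one molecule becomes another; everything here is at B3LYP-D3(BJ)/def2-SVP in the gas phase, the geometries and harmonic frequencies too; both reaction energies are differences between the reactant and the product, each at its lowest located minimum, product side less reactant side; 298.15 K, every species an ideal gas at 1 atm. The correction of this step is +3.6 kcal/mol: its reaction energy is -22.2 kcal/mol in electronic energy and -18.6 kcal/mol in free energy. Zero-point energy and thermal enthalpy give +0.7 kcal/mol of the correction, the entropy term +2.9 kcal/mol. Class aside, over 14,077 computed steps in which one molecule becomes another, none larger than 26 non-hydrogen atoms, the correction has a median of 0.0 kcal/mol, and four in five lie between -1.7 kcal/mol and +2.8 kcal/mol; so a step of no known class is estimated by its electronic reaction energy unchanged, with 2.8 kcal/mol as the margin. +3.7 kcal/mol is the median correction of 134 counted steps of this one class; four in five of them lie from +3.3 kcal/mol to +4.4 kcal/mol; the step told here stands inside that range. The class's rule gives a further step's reaction energy in free energy as its electronic reaction energy plus 3.7 kcal/mol, give or take 0.7 kcal/mol, that range's farthest reach from its median; a margin here is on the correction alone, not on the reaction energy's own accuracy. This step by the coarser rule: -22.2 kcal/mol unchanged, against -18.6 kcal/mol from the calculation, a gap of 3.6 kcal/mol, outside that rule's margin of 2.8 kcal/mol. With the class's median instead, -22.2 kcal/mol plus 3.7 kcal/mol makes -18.5 kcal/mol, 0.1 kcal/mol away from the computed -18.6 kcal/mol, inside the class's margin of 0.7 kcal/mol; on this step the class's rule is the closer of the two. With the geometries unchanged, a better level, ωB97M-V/def2-TZVP, gives this step an electronic reaction energy of -31.2 kcal/mol.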